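I read the drawing before anything else. The reaction as drawn is `N#C[C:2]1=[C:7](Br)[C@@H:8]2O[C@H:5]1[CH:3]=[CH:4]2>>N#C[c:2]1[c:7](Br)[cH:8]o[cH:5]1.[CH:4]#[CH:3]`. C8 bears one hydrogen and the bridging oxygen. Its neighbour C7 bears the bromine. C5 bears one hydrogen and the same oxygen. Its neighbour C2 bears the cyano group. C3 and C4 each bear one hydrogen, and a double bond joins them. C8-C4 and C5-C3 are the two bonds that break. As drawn, from left to right, this step is a retro-Diels-Alder loss of an alkyne from a 7-oxanorbornadiene to a furan. C3 and C4 leave as `C#C`, and C2, C7, C8, the oxygen and C5 stay behind as the ring of `N#Cc1cocc1Br`.

Now I take up the forecaster's reasoning. The forecaster weighed the gain of the furan ring against the cost of the triple bond. The forecaster judged the barrier from that balance. The forecaster reasoned that a stretching C8-C4 would put radical character on C8. It reasoned that this character would spread through C7 onto C2 and that the cyano group would stabilize it strongly. A stretching C5-C3 should instead place density on C7, and bromine should stabilize that less. The forecaster concluded that C8-C4 would lengthen ahead of C5-C3. The forecaster pictured one continuous stretching of both bonds and expected a path in one stage. The forecaster argued that building the triple bond should push the transition state somewhat past the midpoint. The forecaster judged that position central.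

I need a yardstick now. Here the level is B3LYP-D3(BJ)/def2-SVP in the gas phase, energies are told in electronic energy and a barrier is measured from the minimum at the reactant end of the path, save where something else is named. By bond order is meant the Wiberg bond order in the IAO basis.

I take C8-C4 and C5-C3 along the path. The point at 24% of the stretch of the path in which the bonds change has an electronic energy at B3LYP-D3(BJ)/def2-SVP in the gas phase of 24.2 kcal/mol above the minimum at the reactant end of the path, with 1.92 Å for C8-C4 (bond order 0.73), 1.83 Å for C5-C3 (0.78).

Where does the transition state lie? 54% of the stretch of the path in which the bonds change lies before the transition state. The blind forecast that the transition state would be central does not hold: the two breaking bonds have made 61% of their change in bond order at the transition state, on average: by that measure (under 40% early, over 60% late) it is late; where it lies on the way, in per cent of the stretch, is another measure.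

How high is the barrier? The calculation gives a 43.3 kcal/mol barrier in electronic energy above the minimum at the reactant end of the path at ωB97M-V/def2-TZVP//B3LYP-D3(BJ)/def2-SVP in the gas phase. Next to that stands a 39.2 kcal/mol barrier in electronic energy above the minimum at the reactant end of the path at B3LYP-D3(BJ)/def2-SVP in the gas phase. The blind forecast of 33.0 kcal/mol for the barrier in electronic energy above the minimum at the reactant end of the path at B3LYP-D3(BJ)/def2-SVP in the gas phase turned out 6.2 kcal/mol too low.

Now each breaking bond on its own. C8-C4 is half changed at 44% of the stretch of the path in which the bonds change. C5-C3 is half changed at 48% of that stretch. The blind forecast that C8-C4 would change before C5-C3 along the path stays open: the calculation does not settle it.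

As for the shape of the path, the forecast that the path would run in one stage holds: the path has a single stage.

I return to C8-C4 and C5-C3 once more. The point at 97% of the stretch of the path in which the bonds change has an electronic energy at B3LYP-D3(BJ)/def2-SVP in the gas phase of 24.8 kcal/mol above the minimum at the reactant end of the path, with 2.62 Å for C8-C4 (bond order 0.05), 2.58 Å for C5-C3 (0.06). The point at 97% of that stretch is not the path's end: its energy stands 9.4 kcal/mol above the minimum at the product end of the path. The step comes out with a reaction energy of 15.4 kcal/mol in electronic energy between the minima at the two ends of the path at B3LYP-D3(BJ)/def2-SVP in the gas phase.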